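The forecaster saw the structures and the bonds that change, and it saw no number from the calculation. The reaction as drawn is `C[C@H](C1CC1)[c:7]1[n:3][s:1][c:4](=O)[o:8]1>>C[C@H](C1CC1)[C:7]#[N+:3][S-:1].O=[C:4]=[O:8]`. The step drawn here, read from left to right, is a loss of carbon dioxide from a 1,3,4-oxathiazol-2-one to a nitrile sulfide. The drawn reactant holds a five-membered ring. C4 bears a carbonyl oxygen and is bonded to S1 and O8. C7 is bonded to N3 and O8, and it carries a carbon with a methyl group and a cyclopropyl group. N3 is bonded to S1. C7-O8 and S1-C4 break, so C4 leaves with its two oxygens, while C7, N3 and S1 stay joined as the nitrile sulfide.

What can be reasoned from that much? The forecaster judged that the alkyl group on C7 would stabilise neither the leaving dipole nor the transition state appreciably. It reasoned that the barrier should stay near the value of the parent ring. The forecaster thought that barrier would pay for unfolding the ring and for making a high-energy dipole. For the lengths, the forecaster expected the two cleavages to be unequal. It reasoned that S1-C4 would be the weaker bond and would stretch further at the transition state. It expected C7-O8 to lag behind as part of the carbonate-like oxygen linkage. The forecaster pictured both bonds stretched by a like amount. It concluded that the transition state would stand central on the path even for an electronically uphill step.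

How high is the climb? What follows is electronic energy at ωB97M-V/def2-TZVP on geometries from B3LYP-D3(BJ)/def2-SVP in the gas phase wherever nothing else is named, with each barrier counted from the reactant at its lowest located minimum. The calculation arrives at a barrier in electronic energy above the reactant at its lowest located minimum at ωB97M-V/def2-TZVP//B3LYP-D3(BJ)/def2-SVP in the gas phase that comes to 39.0 kcal/mol. The blind forecast of 33.0 kcal/mol for the barrier in electronic energy above the reactant at its lowest located minimum at ωB97M-V/def2-TZVP//B3LYP-D3(BJ)/def2-SVP in the gas phase was 6.0 kcal/mol too low. And what does the step cost from end to end? The two sides come out with a reaction energy of 22.0 kcal/mol in electronic energy between the separate, relaxed molecules of the two sides at ωB97M-V/def2-TZVP//B3LYP-D3(BJ)/def2-SVP in the gas phase.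

Next, the geometry, one breaking bond at a time. The optimised ring has C7-O8 measuring 1.37 Å at the reactant end of the path, and the saddle point has C7-O8 measuring 2.06 Å at the transition state. The forecast of 1.95 Å for C7-O8 was 0.11 Å too short, which counts as a hit. For the other breaking bond the path has S1-C4 measuring 1.79 Å at the reactant end of the path, and then S1-C4 measuring 2.18 Å at the transition state. The forecast of 2.35 Å for S1-C4 was 0.17 Å too long.

Distances alone leave a question open, and the next one needs bond orders and charges. Charges are IAO charges and bond orders are Wiberg bond orders in the IAO basis, at B3LYP-D3(BJ)/def2-SVP. What do the breaking bonds look like at the saddle point? The structure there has a bond order of 0.26 for C7-O8 at the transition state and a bond order of 0.54 for S1-C4. And the bonds that remain in the fragments? Here the calculation shows a bond order of 2.30 for C7-N3 and a bond order of 1.54 for C4-O8.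

What happens to the charge on the two atoms of the sulfur-carbon bond? Sulfur carries 0.33 e on S1 at the reactant end of the path, and then 0.09 e on S1 at the transition state. For the carbon the pair is 0.36 e on C4 at the reactant end of the path and 0.51 e on C4 at the transition state.

Is this a true saddle point, and what moves in it? The optimised structure has a single imaginary frequency of 401i cm-1. C7-O8 makes up 63% of the stretching of the two breaking bonds in the imaginary mode, and S1-C4 makes up 37% of the stretching of the two breaking bonds in the imaginary mode. Along the path the bonds change in one stage, and along the path C7-O8 changes before S1-C4. These changes come with a synchronicity of 0.79 at the transition state.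

What remains is the position of the saddle point on the path. C7-O8 has made 75% of its change in bond order at the transition state, and S1-C4 has made 49% of its change in bond order. The forecaster's guess that S1-C4 would stretch further and C7-O8 would lag behind does not hold: C7-O8 leads. The two breaking bonds have made 62% of their change in bond order on average. The blind forecast that the transition state would be central does not hold: this is a late transition state.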